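`CC(=O)/[CH:2]=[N+:7](\C)[CH2-:1].CO[CH:5]=[CH2:3]>>CO[C@@H:5]1[C@H:2](C(C)=O)[N:7](C)[CH2:1][CH2:3]1`

`C/[N+:7]([CH2-:1])=[CH:2]\[C:8](C)=O.N#CC[CH:5]=[CH2:3]>>C[N:7]1[CH2:1][CH2:3][C@H:5](CC#N)[C@@H:2]1[C:8](C)=O`

One class holds both reactions shown: taken from left to right as drawn, either one is a 1,3-dipolar cycloaddition of an azomethine ylide to an alkene.

One group is changed between the two: the alkene carries a methoxy group in the methoxy member and a cyanomethyl group in the cyanomethyl member, on C5 in both. The left-hand side of each reaction is two separate molecules. One of them is the same in both members, an azomethine ylide: a methylene end, C1, with a formal negative charge, is bonded to N7, with a formal positive charge, and N7 is double-bonded to C2, which bears an acetyl group. The other is the alkene, with its double bond between C3 and C5. The right-hand side of each reaction is one neutral molecule holding a five-membered ring with one nitrogen in it. Two bonds form, the same in both members: C2-C5 and C1-C3. C5-C3 drops to a single bond. The nitrogen's double bond to the acetyl-bearing carbon is single on the right-hand side, and the formal charges are gone. On both sides the changed group sits directly on C5, an atom whose bonds change; on the right-hand side C5 is a ring atom. In the methoxy member, oxygen is the atom attached to C5. In the cyanomethyl member, a methylene carbon is attached to C5, and the cyano group sits on that carbon, one atom further off.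

The four numbers rest on the structures optimised in the gas phase; for both members the reaction energy is taken between the separate, relaxed molecules of the two sides, right-hand side less left-hand side; the level B3LYP-D3(BJ)/def2-SVP and electronic energy are common to the four reaction energies; a difference of 1.0 kcal/mol or less is too close to call; above that, the lower reaction energy is the more negative or less positive one. The reaction energies in the gas phase are -50.8 kcal/mol (the methoxy member) and -54.7 kcal/mol (the cyanomethyl member): the cyanomethyl member is lower in reaction energy by 3.9 kcal/mol. In a conductor-like polarizable continuum model of toluene, -48.6 kcal/mol is computed as the reaction energy of the methoxy member, -52.8 kcal/mol as that of the cyanomethyl member; the difference comes to 4.2 kcal/mol, and the lower value belongs to the cyanomethyl member. The cyanomethyl member's reaction energy less the methoxy member's equals the energy of an exchange on paper, in which the cyanomethyl member's reaction runs forwards and the methoxy member's backwards. From the gas phase to the conductor-like model of toluene, +2.2 kcal/mol is the shift of the methoxy member's reaction energy and +1.9 kcal/mol that of the cyanomethyl member's; that takes the difference from -3.9 kcal/mol to -4.2 kcal/mol: a change of 0.3 kcal/mol. In this class, where 381 pairs of 354 reactions are counted, signs aside, the median is 2.3 kcal/mol for a reaction energy's shift and 0.3 kcal/mol for a difference's change, and 0.5 kcal/mol bounds the change in eight pairs out of ten; a lower member is named in the gas phase in 298 pairs; in the conductor-like model of toluene that member stays lower in 288, gives way in none, and the call is too close in 10; that count includes this pair. Looking ahead to the next pair of this class, estimate the difference in the conductor-like model of toluene by the one in the gas phase; eight times out of ten the two lie within 0.5 kcal/mol; the ranking is kept in 288 of 298 ranked pairs; for a single reaction energy the median shift is 2.3 kcal/mol, two times the difference's 0.3 kcal/mol or more; the accuracy of the continuum model is not what these counts test. Held against that rule, this pair's difference changes by 0.3 kcal/mol, within the rule's 0.5 kcal/mol; the cyanomethyl member stays the lower member, in the gas phase and in the conductor-like model of toluene.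

How often such an estimate holds was counted on some computed cases of the class; for further cases it may hold less often.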